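`C[C:9]1=[C:4](C(F)(F)F)[C:3](=[O:1])[C:6](=[O:7])[O:10]1>>C[C:9]([C:4](C(F)(F)F)=[C:3]=[O:1])=[O:10].[C-:6]#[O+:7]`

`C[C:9]1=[C:4](F)[C:3](=[O:1])[C:6](=[O:7])[O:10]1>>C[C:9]([C:4](F)=[C:3]=[O:1])=[O:10].[C-:6]#[O+:7]`

One class holds both reactions shown: taken from left to right as drawn, either one is a loss of carbon monoxide from a furan-2,3-dione to an alpha-oxoketene.

Both reactions begin with the same frame: a five-membered ring that holds one oxygen, two neighbouring carbonyl groups and a methyl group. The left-hand side of each reaction is that one ring molecule, and the right-hand side is two molecules, an open chain and carbon monoxide. On the left, the ring runs O10, C6, C3, C4, C9 and back to O10, with the methyl group on C9. In the trifluoromethyl member and the fluoro member alike, two bonds break: O10-C6 and C6-C3. The right-hand side has no bond between atoms that were unbonded on the left. C6 and O7 stand apart as carbon monoxide, and C6-O7 rises to a triple bond. In the open chain, O10-C9 rises to a double bond and C3-C4 rises to a double bond, while C4-C9 drops to a single bond. The changed group stands on C4 on both sides: a trifluoromethyl group in the trifluoromethyl member, a fluorine atom in the fluoro member. C4 is itself an atom whose bonds change, and it is next to C3, one end of the broken C6-C3 bond.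

Which member has the lower, that is the more negative, reaction energy is said only for differences above 1.0 kcal/mol; neither the level nor the medium changes: each number is a reaction energy at B3LYP-D3(BJ)/def2-SVP in the gas phase; a reaction energy is, for both members, the difference between the separate, relaxed molecules of the two sides, left-hand side subtracted from right-hand side; structures are not part of the comparison: reactants and products are those of B3LYP-D3(BJ)/def2-SVP, and so are the harmonic frequencies; the zero-point-corrected energy of a molecule is its electronic energy together with what its harmonic vibrations hold at absolute zero.

The reaction energies in electronic energy are 21.5 kcal/mol (the trifluoromethyl member) and 28.6 kcal/mol (the fluoro member); the trifluoromethyl member's reaction energy is the lower of the two, by 7.1 kcal/mol.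

In the zero-point-corrected energy, 17.4 kcal/mol is computed as the reaction energy of the trifluoromethyl member, 24.1 kcal/mol as that of the fluoro member: a difference of 6.7 kcal/mol, and the trifluoromethyl member lies lower.

Run the fluoro member's reaction forwards and the trifluoromethyl member's backwards, on paper: the energy of that exchange is the fluoro member's reaction energy less the trifluoromethyl member's.

The step from electronic energy to the zero-point-corrected energy changes the reaction energy of the trifluoromethyl member by -4.1 kcal/mol and that of the fluoro member by -4.5 kcal/mol: the difference goes from +7.1 kcal/mol to +6.7 kcal/mol, a change of 0.4 kcal/mol.

For this class the count runs over 341 pairs, which draw on 235 reactions: one reaction energy shifts by 4.3 kcal/mol and a pair's difference by 0.1 kcal/mol (median sizes); in eight pairs out of ten the difference changes by 0.2 kcal/mol at most; for the 196 pairs that can be ranked in electronic energy, the ranking in the zero-point-corrected energy is the same in 193, reversed in none and too close to call in 3; this pair is part of that count.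

For one more pair from the class, take the difference in the zero-point-corrected energy to be its value in electronic energy: within 0.2 kcal/mol of that value eight times out of ten; the ranking is kept in 193 of 196 ranked pairs; the 0.1 kcal/mol of a difference compares with 4.3 kcal/mol for a reaction energy on its own: at least double; whether the harmonic treatment is right in itself, these counts do not say.

For this pair the rule is off by 0.4 kcal/mol, a miss outside the 0.2 kcal/mol that covers eight pairs in ten; the trifluoromethyl member stays the lower member, in electronic energy and in the zero-point-corrected energy.

How often such an estimate holds was counted on some computed cases of the class; for further cases it may hold less often.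

The electronic reaction energies are better taken from ωB97M-V/def2-TZVP, which on the same geometries gives +13.9 kcal/mol for the trifluoromethyl member and +21.6 kcal/mol for the fluoro member.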